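`Cl[C:5]#[N+:8][N-:7]c1ccccc1.CC(=O)[C:6]#[CH:4]`

Right, what has to be made here? Two bonds must form, C5-C6 and N7-C4, and the reaction as drawn is `Cl[C:5]#[N+:8][N-:7]c1ccccc1.CC(=O)[C:6]#[CH:4]>>CC(=O)[c:6]1[c:5](Cl)[n:8][n:7](-c2ccccc2)[cH:4]1`. I take the partners one at a time. One partner is `Cl[C:5]#[N+:8][N-:7]c1ccccc1`. C5 carries the chlorine and is drawn triple-bonded to N8. N8 carries the formal plus charge. N7 is bonded to N8, carries the formal minus charge and holds the phenyl ring. N8 has only C5 and N7 as neighbours. The other partner is `CC(=O)[C:6]#[CH:4]`. C6 carries the acetyl group and is drawn triple-bonded to C4. C4 carries the terminal hydrogen.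

Now the product, `CC(=O)[c:6]1[c:5](Cl)[n:8][n:7](-c2ccccc2)[cH:4]1`. Its new ring has five members. I walk round it: C5, N8, N7, C4, C6, and back to C5. The ring takes C5, N8 and N7 from one partner and C6 and C4 from the other. So C5 bonds to C6 and N7 bonds to C4, while the chlorine stays on C5, the phenyl ring stays on N7 and the acetyl group stays on C6. C5-N8 and C6-C4 are drawn triple in the partners, and both stand in the ring in the product. That is the map of the atoms, and I commit to it.

As drawn, from left to right, this step is a 1,3-dipolar cycloaddition of a nitrile imine to an alkyne.

I fix two conventions now. Bond orders are Wiberg bond orders in the IAO basis. The setting, unless another is named: electronic energy, B3LYP-D3(BJ)/def2-SVP, the gas phase, with a barrier measured from the complex of the two partners.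

I start at the reactant end and watch C5, C6, N7 and C4. Where does the transition state lie? 18% of the stretch of the path in which the bonds change lies before the transition state. The distances I want are C5-C6 and N7-C4. The point at 18% of the stretch of the path in which the bonds change has an electronic energy at B3LYP-D3(BJ)/def2-SVP in the gas phase of 4.0 kcal/mol above the complex of the two partners, with 2.42 Å for C5-C6 (bond order 0.16), 2.39 Å for N7-C4 (0.18). How high does the transition state stand? The climb comes out as a barrier of 4.0 kcal/mol at B3LYP-D3(BJ)/def2-SVP in the gas phase, in electronic energy, above the complex of the two partners, with a barrier of 5.9 kcal/mol at ωB97M-V/def2-TZVP//B3LYP-D3(BJ)/def2-SVP in the gas phase, in electronic energy, above the complex of the two partners beside it. How far have the forming bonds come there, and is that early or late? Early or late is judged here by the bond orders: on average the two forming bonds have come 13% of their way at the transition state (early under 40%, late over 60%), which makes it early; the place on the way, in per cent of the stretch, is a second measure.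

I keep walking toward the product end. Along the path the bonds change in one stage. Now I look at C5-C6 and N7-C4 once more. The point at 73% of the stretch of the path in which the bonds change has an electronic energy at B3LYP-D3(BJ)/def2-SVP in the gas phase of 50.2 kcal/mol below the complex of the two partners, with 1.64 Å for C5-C6 (bond order 0.98), 1.74 Å for N7-C4 (0.91). The point at 73% of that stretch is not the path's end: its energy stands 63.8 kcal/mol above the minimum at the product end of the path. The calculation gives a -114.0 kcal/mol reaction energy at B3LYP-D3(BJ)/def2-SVP in the gas phase, in electronic energy, between the minima at the two ends of the path.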